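Let us put the two structures side by side on the board, `[CH2:6]=[CH:3][C@H:2]([O:5][C:8](=[CH2:9])OC)C(F)(F)F` and `[CH2:6]=[CH:3][C@@H:2](Cl)[O:5][C:8](=[CH2:9])OC`, and mark the one thing that changes between them: the group on C2 is trifluoromethyl in one and chloro in the other. Everything else in the two molecules is identical. We write the step out with its labels for the trifluoromethyl member, `CO[C:8]([O:5][C@H:2](C(F)(F)F)[CH:3]=[CH2:6])=[CH2:9]>>CO[C:8](=[O:5])[CH2:9][CH2:6]/[CH:3]=[CH:2]\C(F)(F)F`, and the chloro member carries the same labels.

Now we read the drawing. O5 links C8 to C2, and C8 also holds the methoxy group. C9 is the methylene end of the double bond on C8, and C6 is the methylene end of the double bond on C3. In this step C9-C6 forms and O5-C2 breaks. C8-O5 rises to a double bond and C2-C3 rises to a double bond, while C9-C8 and C3-C6 each drop to a single bond. At the transition state the reacting atoms form a ring of six atoms. The varied group therefore stands directly on an atom that loses a bond.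

That leaves us with some open questions. What does the swap on C2 do to the barrier? What happens to O5-C2, the bond that C2 gives up? And what about C9-C6, which touches neither C2 nor O5?

We begin with the energies, and here barriers are counted from the reactant at its lowest located minimum; unless something else is named they are given in electronic energy, in the gas phase, at ωB97M-V/def2-TZVP//B3LYP-D3(BJ)/def2-SVP. For the swap itself, going from the trifluoromethyl member to the chloro member raises the barrier in electronic energy above the reactant at its lowest located minimum at ωB97M-V/def2-TZVP//B3LYP-D3(BJ)/def2-SVP in the gas phase by 2.2 kcal/mol, from 27.5 kcal/mol to 29.7 kcal/mol.

Now we look at each member's transition state, where bond orders are Wiberg bond orders in the IAO basis and charges are IAO charges, at B3LYP-D3(BJ)/def2-SVP. We start at the atom that carries the group, with the bond it is losing. O5-C2 at the transition state of the chloro member, 1.84 Å, is longer than that bond at the transition state of the trifluoromethyl member, 1.79 Å. Then we move to the new bond between the two methylene ends. C9-C6 at the transition state of the chloro member, 2.47 Å, is longer than that bond at the transition state of the trifluoromethyl member, 2.38 Å.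

Which of the two bonds has come further in the chloro member? At the transition state of the chloro member, C9-C6 is less advanced than O5-C2. And where do the two saddle points lie along the path? The transition state is early in both members.

We can also set the charges on the reacting atoms side by side, beginning with C2. The charge on C2 at the transition state of the trifluoromethyl member, -0.02 e, is more negative than that at the transition state of the chloro member, 0.01 e. For the other atoms we have marked, the two members are about the same in the charge on C9, the charge on O5 and the charge on C6, all at the transition state.

Where does the step end? Each product has an ester group at C8 and the varied group on the new double bond between C2 and C3. The reaction energy in electronic energy between the separate, relaxed molecules of the two sides at ωB97M-V/def2-TZVP//B3LYP-D3(BJ)/def2-SVP in the gas phase for the trifluoromethyl member, -37.2 kcal/mol, is lower than that for the chloro member, -35.8 kcal/mol.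

We return to the two barriers: the barrier in electronic energy above the reactant at its lowest located minimum at B3LYP-D3(BJ)/def2-SVP in the gas phase for the trifluoromethyl member, 20.9 kcal/mol, is lower than that for the chloro member, 24.1 kcal/mol.

Does the barrier go along with the C9-C6 distance at the transition state?

In this pair the lower barrier in electronic energy above the reactant at its lowest located minimum at ωB97M-V/def2-TZVP//B3LYP-D3(BJ)/def2-SVP in the gas phase goes with the shorter C9-C6 distance at the transition state.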